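`N#CC/[CH:8]=[CH:2]/[CH2:9][O:6][CH:7]=[CH2:1]>>N#CC[C@H:8]([CH2:1][CH:7]=[O:6])[CH:2]=[CH2:9]`

`C[Si](C)(C)C/[CH:8]=[CH:2]/[CH2:9][O:6][CH:7]=[CH2:1]>>C[Si](C)(C)C[C@@H:8]([CH2:1][CH:7]=[O:6])[CH:2]=[CH2:9]`

The pair shown is made of two reactions of a single class: from left to right as drawn, a Claisen-type [3,3]-sigmatropic rearrangement of an allyl vinyl or allyl aryl ether, sulfide or amine each time.

The cyanomethyl member and the (trimethylsilyl)methyl member share one labelled chain on the left-hand side: C1 and C7 make up a vinyl group, O6 links C7 to C9, and C9 is attached to a carbon-carbon double bond between C2 and C8. Each left-hand side is thus an open-chain ether. Each right-hand side is an aldehyde, with C7 as the carbonyl carbon and O6 as its oxygen; C8 bears a vinyl group made up of C2 and C9, and a methylene carbon, C1, that leads to C7. For both members, C1-C8 forms and O6-C9 breaks. C7-O6 rises to a double bond, C9-C2 rises to a double bond, C1-C7 drops to a single bond and C2-C8 drops to a single bond. The one group that differs is the substituent on C8: cyanomethyl in the cyanomethyl member, (trimethylsilyl)methyl in the (trimethylsilyl)methyl member. On the left-hand side it sits on C8 as an alkene carbon; on the right-hand side it sits on C8 as a saturated carbon. On each side, then, the group stands directly on an atom whose bonds change, joined to it through its methylene carbon.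

Lower means further towards the negative; at 1.0 kcal/mol or less apart, two reaction energies are too close to call; reactants and products keep the structures optimised at B3LYP-D3(BJ)/def2-SVP, at whichever level their energy is computed; neither the kind of energy nor the medium changes: each number is an electronic reaction energy in the gas phase; one definition serves both members: right-hand side less left-hand side, taken between the reactant and the product, each at its lowest located minimum.

For the reaction energy at B3LYP-D3(BJ)/def2-SVP the calculation returns -17.5 kcal/mol for the cyanomethyl member and -12.4 kcal/mol for the (trimethylsilyl)methyl member, so that the cyanomethyl member lies 5.1 kcal/mol lower.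

The cyanomethyl member's reaction energy at ωB97M-V/def2-TZVP amounts to -18.1 kcal/mol, the (trimethylsilyl)methyl member's to -13.5 kcal/mol; the difference comes to 4.6 kcal/mol, and the lower value belongs to the cyanomethyl member.

The (trimethylsilyl)methyl member's reaction energy less the cyanomethyl member's equals the energy of an exchange on paper, in which the (trimethylsilyl)methyl member's reaction runs forwards and the cyanomethyl member's backwards.

On going from B3LYP-D3(BJ)/def2-SVP to ωB97M-V/def2-TZVP the reaction energy of the cyanomethyl member shifts by -0.6 kcal/mol, the one of the (trimethylsilyl)methyl member by -1.1 kcal/mol; that takes the difference from +5.1 kcal/mol to +4.6 kcal/mol: a change of 0.5 kcal/mol.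

For this class the count runs over 1,459 pairs, which draw on 1,490 reactions: 0.7 kcal/mol is the median size of a difference's change, 1.1 kcal/mol that of a reaction energy's shift; in eight pairs out of ten the change is 1.5 kcal/mol or less; of 1,071 pairs with a lower member at B3LYP-D3(BJ)/def2-SVP, that member is still the lower at ωB97M-V/def2-TZVP in 929, the other one in 1, and the call is too close in 141; that count includes this pair.

If the pair is a new one of this class, no correction is applied: the difference at B3LYP-D3(BJ)/def2-SVP is taken over at ωB97M-V/def2-TZVP, and eight times out of ten that misses by 1.5 kcal/mol or less; the ranking is kept in 929 of 1,071 ranked pairs; for a single reaction energy the median shift is 1.1 kcal/mol, above the difference's 0.7 kcal/mol yet under two times that; the 1.5 kcal/mol reflects how the differences scatter, not how accurate either level is.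

Held against that rule, this pair's difference changes by 0.5 kcal/mol, within the rule's 1.5 kcal/mol; and the cyanomethyl member keeps the lower reaction energy from B3LYP-D3(BJ)/def2-SVP to ωB97M-V/def2-TZVP.

How often such an estimate holds was counted on some computed cases of the class; for further cases it may hold less often.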